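Notes to self on the double hydrogen shift `[H]/[N:9]=[C:6](\C)C(=C)[CH:5](N)[NH2:8]>>[H]/[N:8]=[C:5](\N)C(=C)[CH:6](C)[NH2:9]`. Start with what the drawing shows. The reactant `[H]/[N:9]=[C:6](\C)C(=C)[CH:5](N)[NH2:8]` has a central carbon that carries a terminal methylene group and two arms. One arm is C6, drawn with a double bond to N9 and bearing a methyl group. The other arm is C5, a saturated carbon that bears H5, a free amino group and N8, and N8 in turn bears H8. In the product `[H]/[N:8]=[C:5](\N)C(=C)[CH:6](C)[NH2:9]` the roles of the arms are swapped. C6 now bears the methyl group, the former H5 and the amino nitrogen N9, while C5 is doubly bonded to N8 and keeps its amino group.

Bookkeeping on the bonds. C5-H5 breaks and C6-H5 forms, which moves one hydrogen from carbon to carbon. N8-H8 breaks and N9-H8 forms, which moves the other hydrogen from nitrogen to nitrogen. C5-N8 rises to a double bond, and C6-N9 drops to a single bond. At the transition state the reacting atoms form a ring of six atoms.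

What would one say from the structures alone? The forecaster reasoned that the bond from nitrogen to hydrogen is the easier one to stretch and that the lone pair on N9 should accept H8 readily. It reasoned that N8-H8 would therefore go before C5-H5. The forecaster thought that C6 would then take on iminium character, and that C5 would become a good hydride donor, so that H5 would go across afterwards like a hydride. With this ordering the forecaster expected a path in two stages through a single transition state. On the position, the forecaster argued that a release of energy should pull the transition state toward the reactant side, and it reasoned that the awkward hydrogen bridge between the two carbons would push the other way, so the guess was a central transition state. The forecaster judged that the transfer from carbon to carbon would be the costly part, and it expected a high barrier.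

Conventions for what comes next: energies are given in electronic energy at B3LYP-D3(BJ)/def2-SVP in the gas phase, unless something else is named, and a barrier is counted from the minimum at the reactant end of the path, and bond orders are Wiberg bond orders in the IAO basis.

Now along the path, starting at the reactant end, with an eye on where the two hydrogens stand relative to their old and new partners: at 3% of the stretch of the path in which the bonds change the electronic energy at B3LYP-D3(BJ)/def2-SVP in the gas phase is 23.6 kcal/mol above the minimum at the reactant end of the path, with C6-H5 at 2.19 Å (bond order 0.01), N9-H8 at 1.81 Å (0.09), C5-H5 at 1.18 Å (0.83), N8-H8 at 1.02 Å (0.82).

Which hydrogen goes across ahead of the other? On the sequence: the blind forecast that N8-H8 would change before C5-H5 along the path does not hold: along the path C5-H5 changes before N8-H8. For the two new bonds, along the path N9-H8 lags behind C6-H5. The two bonds to H8 are next, and along the path N8-H8 and N9-H8 change together. The blind forecast that the path would run in two stages does not hold: along the path the bonds change in one stage.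

Where does the top of the path lie? According to the calculation, the transition state comes at 44% of the stretch of the path in which the bonds change. As for the position, the blind forecast that the transition state would be central does not hold: judged by how far the bond changes have come, the transition state is early.

How high is the top? The path itself has a barrier in electronic energy above the minimum at the reactant end of the path at B3LYP-D3(BJ)/def2-SVP in the gas phase that comes to 54.6 kcal/mol. A single-point energy on the same geometries gives a barrier in electronic energy above the minimum at the reactant end of the path at ωB97M-V/def2-TZVP//B3LYP-D3(BJ)/def2-SVP in the gas phase that comes to 63.3 kcal/mol. Regarding the height, the blind forecast of 45.0 kcal/mol for the barrier in electronic energy above the minimum at the reactant end of the path at B3LYP-D3(BJ)/def2-SVP in the gas phase came out 9.6 kcal/mol too low.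

Finally the product end, where the thing to check is which partners H5 and H8 now sit on: at 97% of the stretch of the path in which the bonds change the electronic energy at B3LYP-D3(BJ)/def2-SVP in the gas phase is 6.0 kcal/mol above the minimum at the reactant end of the path, with C6-H5 at 1.13 Å (bond order 0.88), N9-H8 at 1.03 Å (0.80), C5-H5 at 2.33 Å (0.00), N8-H8 at 1.71 Å (0.12).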